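Take the drawing as it stands and look at which groups sit on the four reacting carbons: `C=[CH:5][C:2](N)=O.C/[CH:1]=[CH:6]\N>>C=[CH:5][C@H:6](N)[C@H:1](C)[C:2](N)=O`. Steps of two public data sets, computed anew, with the same pattern of forming, breaking and order-changing bonds between the same elements make up its class.

What do you have on the left? One molecule is acrylamide. Its C2 is the carbonyl carbon, and it carries the oxygen, an amino group and C5. C5 is a vinyl carbon with one hydrogen and a methylene end. The other molecule is a propene with an amino group on its end carbon. There C6 bears the amino group and one hydrogen, C1 bears a methyl group and one hydrogen, and a double bond joins the two. The methyl and amino groups are drawn cis across that double bond.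

Which bonds change? Compare the neighbours of each labelled atom on the two sides. C2-C5 breaks, so the amide carbon and the vinyl group part company. C1-C2 forms, and C6-C5 forms. C6-C1 drops to a single bond. The double bond from C5 to its methylene end is drawn on both sides, and so is the carbonyl group on C2.

How are the reacting atoms arranged on the way? At the saddle point C1, C2, C5 and C6 form a ring of four atoms.

And what do you get? An open chain: C1 now bears the amide group beside its methyl group and hydrogen, C6 bears the vinyl group beside its amino group and hydrogen, and both carbons are drawn as stereocentres.

Geometries from B3LYP-D3(BJ)/def2-SVP; on them electronic energies in the gas phase, barriers from the separated molecules. This step's barrier is 62.3 kcal/mol at M06-2X/def2-TZVP and 61.8 kcal/mol at ωB97M-V/def2-TZVP: it moves by -0.5 kcal/mol. Among the 189 steps of its class computed alike the median move is +0.1 kcal/mol; between -1.0 kcal/mol and +1.5 kcal/mol lie eight of ten: this step lies inside that span. The class's median move, +0.1 kcal/mol, is small: what counts on a next step of this class computed alike is the allowance: the barrier at M06-2X/def2-TZVP with the median added came within 1.4 kcal/mol of the barrier at ωB97M-V/def2-TZVP in eight of ten or more of these steps. For this step the sum is 62.4 kcal/mol and the barrier at ωB97M-V/def2-TZVP 61.8 kcal/mol: 0.6 kcal/mol apart, within the allowance; with nothing added the two barriers lie 0.5 kcal/mol apart; this step is one of the 189 steps counted.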